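Problem as set: take `[H]/[N:3]=[CH:6]/[NH:9][CH:1]=[O:8]>>[O+:8]#[C-:1].[NH2:3][CH+:6][NH-:9]`. How high is the barrier above the reactant, and how do N3-H1 and C1-H1 compare in how far along they are at the transition state? The energies at B97-D3/def2-mSVP are electronic energies in the gas phase, each side as the set optimised it, the molecules of a side together as one complex: the energies and the saddle point come from the data set of Grambow, Pattanaik and Green, which checked that the motion of the imaginary mode fits the bonds that change and reports no path followed down from the saddle point. Ours, at B3LYP-D3(BJ)/def2-SVP on the set's geometries, are the bond orders (Wiberg, IAO basis), the IAO charges and any energy named at that level.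

Solution. Read the structures. The reactant `[H]/[N:3]=[CH:6]/[NH:9][CH:1]=[O:8]` carries a formyl group on N9, and N9 is tied through C6 to the imine nitrogen N3. On the product side, C1 and O8 appear as carbon monoxide, and the former H1 sits on N3. So N3-H1 forms, while C1-H1 breaks and N9-C1 breaks. The reacting atoms H1, C1, N9, C6 and N3 make a ring of five atoms at the transition state.

Now what one would guess from the structures alone. The forecaster reasoned that N3 should take up the hydrogen readily, since its lone pair is available. It reasoned that carbon monoxide as a stable leaving fragment should help. The forecaster thought that three things should cost energy: a strong formyl carbon-hydrogen bond, an amide carbon-nitrogen bond with some double-bond character, and the rehybridisation of C1. The forecaster expected the hydrogen transfer to be roughly in the middle of its change at the saddle point, and it expected N9-C1 to be considerably stretched but not broken.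

For the height, the calculation finds a barrier of 43.4 kcal/mol above the reactant. On that number: the blind forecast of 47.0 kcal/mol for the barrier lies 3.6 kcal/mol over the calculated value. The other side of the step shows a reaction energy that comes to 16.0 kcal/mol. The way back then has a 27.3 kcal/mol reverse barrier above the products' complex.

Next the geometry of the ring. The optimised saddle point has N3-H1 at 1.28 Å and C1-H1 at 1.44 Å and N9-C1 at 1.74 Å at the transition state. For the hydrogen's old bond, the forecast of 1.42 Å for C1-H1 is 0.02 Å shorter than the calculated value and counts as a hit. The forecast of 1.90 Å for N9-C1 is 0.16 Å longer than the calculated value.

Then the bond orders, for how far each bond has come: N3-H1 stands at 52% of its change in bond order, and C1-H1 stands at 52% of its change in bond order. Note also that N9-C1 stands at 44% of its change in bond order.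

In short: a barrier of 43.4 kcal/mol above the reactant at B97-D3/def2-mSVP; N3-H1 and C1-H1 equally far along at the transition state.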